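`[Au+:5]<-1(<-[C:4]2N(c3c(C)cccc3C)C=CN2c2c(C)cccc2C)<-[C:3](c2c([NH2:2])ncc(C(N3CCC(CC3)Cc3ccc(F)cc3)=O)c2)#[C:1]1C`

Two groups sit next to Au5: the ring carbon C4 and the alkyne, held side-on through C3 and C1. Here is the step on our board: `[Au+:5]<-1(<-[C:4]2N(c3c(C)cccc3C)C=CN2c2c(C)cccc2C)<-[C:3](c2c([NH2:2])ncc(C(N3CCC(CC3)Cc3ccc(F)cc3)=O)c2)#[C:1]1C>>[Au:5]([C:3]1=[C:1](C)[NH2+:2]c2ncc(cc21)C(N1CCC(CC1)Cc1ccc(F)cc1)=O)<-[C:4]1N(C=CN1c1c(cccc1C)C)c1c(C)cccc1C`. At the start Au5 holds a dixylyl imidazolylidene carbene. The origin of both energies and geometries is the neural network potential OrbMol v2. We see C3 joined to a pyridine ring, and the neighbouring ring carbon carries the amino nitrogen N2, while C1 bears a methyl group. Further round, the pyridine carries an amide of a piperidine with a fluorobenzyl group. In the drawing C1-N2 forms while Au5-C1 breaks. What happens here is the attack of an ortho heteroatom on an aryl alkyne bound to gold. The system is a singly charged cation, taken without a counterion.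

The forecaster was given the structures, the type of step, the method and a remark on the start, and no number. The forecaster read the carbene as a strong donor whose dixylyl rings, remote from the forming bond, added little strain and mainly tempered the electrophilicity of the alkyne. The forecaster judged closure poor, an endo attack across a short tether in which the alkyne had to bend strongly and N2 reached the antibonding orbital far from the ideal approach. N2 also seemed a weak nucleophile, its lone pair delocalised into the electron-poor pyridine, and attack gave up that conjugation and pyramidalised the nitrogen. The methyl group on C1 promised to stabilise positive charge and push gold toward C3, at the price of slight hindrance, and the forecaster settled on a substantial barrier. A strong gold vinyl bond and a new bond from carbon to nitrogen counted in favour of the end, but the charge there sat on an acidic ammonium centre with no base to help, the ring was not yet aromatic, and the start kept its strong hold on the alkyne, so the forecaster committed to a step that climbed uphill, though not steeply. It reasoned that an uphill step implied a late saddle point, with N2 already fairly near C1 and the metal well stretched away from C1.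

Now we put the calculation on the board beside that forecast. OrbMol v2 was fitted to ωB97M-V/def2-TZVPD; a small network taught at this level on like steps corrected the electronic energies. Let us walk the path from the beginning. Gas-phase electronic energy is meant, measured from the starting form. The path climbs to a saddle point 18.2 kcal/mol above the start. The barrier rests on one initial conformer. The guess for the barrier, 24.0 kcal/mol, came out 5.8 kcal/mol too high. From the far side we read a return barrier of 21.1 kcal/mol. The step ends 2.9 kcal/mol below its start. The electronic energies hold no zero-point energy. The guess for end minus start, 10.0 kcal/mol, was 12.9 kcal/mol too high.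

Then we take up the ruler and follow the atoms themselves. Where does N2 stand on its way to C1? At the saddle point C1-N2 is 2.27 Å, in the second minimum 1.52 Å. On C1-N2 at the saddle point the forecaster said 1.78 Å, which is 0.49 Å too short. What does the metal do meanwhile? Au5-C1 moves from 2.25 Å in the first minimum to 2.76 Å at the saddle and to 3.09 Å in the second minimum. On Au5-C1 in the transition structure the forecaster offered 2.78 Å, which is 0.02 Å too long. Au5-C3 goes from 2.23 Å through 2.08 Å at the saddle point to 2.04 Å. Next we follow the alkyne as it opens into the vinyl unit. At the saddle point C3-C1 measures 1.26 Å; it is 1.23 Å in the first minimum and 1.34 Å in the second minimum. The angle Au5-C3-C1 moves from 75° through 109° at the transition state to 131°. Last we look at the carbene side of the metal. The angle C4-Au5-C3 is 173° both at the transition state and in the second minimum. Au5-C4 is 2.03 Å in the first minimum, 2.03 Å at the transition state and 2.04 Å in the second minimum. The remaining steps of the cycle were not computed.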